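Which bonds change in the step `C=[C:6](/[N:8]=[N:5]/C)[C:4](C)=O>>C=[C:6]=[N:8][N:5](C)[C:4](C)=O`, and what correction does its barrier carry? The ring of atoms in which the bonds change has four members at the saddle point: C4, C6, N8 and N5. This step is classed by the bonds that change in it: a carbon-nitrogen bond forms, a carbon-carbon bond breaks, a carbon-nitrogen single bond becomes a double bond and a nitrogen-nitrogen double bond becomes a single bond; the other members are steps that start from one molecule, taken from a public data set and computed anew, that share this pattern. In the steps of one class the same bonds change and the same ones share an atom; the members have at most 10 non-hydrogen atoms. The reactant is an open chain that contains an azo unit, with N8 doubly bonded to N5. N5 carries a methyl group. N8 is joined by a single bond to C6, the inner carbon of a terminal alkene, whose methylene end is doubly bonded to it. C6 also bears C4, the carbonyl carbon of an acetyl group, and C4 carries its oxygen and a methyl group. In the step, C4-C6 breaks and C4-N5 forms. C6-N8 rises to a double bond and N8-N5 drops to a single bond. The product is a ketenimine: C6 now stands between two double bonds, one to the methylene carbon and one to N8, and bears no other group. N5 now bears three groups, namely N8, the methyl group and the acetyl group, and is the nitrogen of an amide.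

B3LYP-D3(BJ)/def2-SVP, gas phase, for energies, geometries and harmonic frequencies alike; in this class one molecule passes through the saddle point, and both barriers count from the minimum at the reactant end of the path. The zero-point energy is the vibrational energy left at absolute zero; the saddle point's share less the starting point's is added to the electronic barrier. The electronic barrier of this step, 46.2 kcal/mol, becomes 44.8 kcal/mol with zero-point energy: the correction amounts to -1.4 kcal/mol. Over 31 counted steps of the class: a median correction of -2.1 kcal/mol, -2.9 kcal/mol to -1.4 kcal/mol for four in five; this step's correction lies at the upper end of that range. For a further step of the class: its electronic barrier less 2.1 kcal/mol, margin 0.8 kcal/mol: enough in at least four of five counted steps. Here: 46.2 kcal/mol less 2.1 kcal/mol leaves 44.1 kcal/mol, against 44.8 kcal/mol computed: 0.7 kcal/mol apart, inside the margin.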